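`C[C:4](C)=[CH2:6].O=[CH:5][NH:1]O`

Two methyl groups sit on C4 of the alkene, isobutene, `C[C:4](C)=[CH2:6]`, and C6 at the other end of its double bond is a methylene end. The partner, `O=[CH:5][NH:1]O`, is a formamide with a hydroxyl group on its nitrogen: N1 bears that hydroxyl group and one hydrogen, and C5 bears the carbonyl oxygen and one hydrogen. N1 and C5 are joined by the amide bond. The reaction as drawn is `C[C:4](C)=[CH2:6].O=[CH:5][NH:1]O>>C[C:4](C)([CH2:6][CH:5]=O)[NH:1]O`. This step is classed by the bonds that change in it: a carbon-carbon bond forms, a carbon-nitrogen bond forms, a carbon-nitrogen bond breaks and a carbon-carbon double bond becomes a single bond; the other members are steps that start from two molecules, taken from a public data set and computed anew, that share this pattern. Of a structure only the changing bonds, and which of them have an atom in common, decide on membership; 10 non-hydrogen atoms is the largest member's size. The amide bond N1-C5 breaks, and the two fragments of the formamide end up on the two carbons of the alkene. C6-C5 forms at the methylene end. C4-N1 forms at the carbon with the two methyl groups. C4-C6 drops to a single bond. At the saddle point, the reacting atoms C4, C6, C5 and N1 form a ring of four atoms. The product is `C[C:4](C)([CH2:6][CH:5]=O)[NH:1]O`: C4 now bears a hydroxylamine nitrogen, and C5 is an aldehyde carbon attached to the methylene group C6. The geometries come from B3LYP-D3(BJ)/def2-SVP; the barriers, electronic energies in the gas phase, count from the separated molecules. This step's barrier reads 36.8 kcal/mol at B3LYP-D3(BJ)/def2-SVP and 41.3 kcal/mol at ωB97M-V/def2-TZVP, a move by +4.5 kcal/mol. Among the 217 steps of its class computed alike the median move is +3.7 kcal/mol; between +2.1 kcal/mol and +5.5 kcal/mol lie eight of ten: this step lies inside that span. For a next step of this class computed alike, add the class's median to its barrier at B3LYP-D3(BJ)/def2-SVP and allow 1.8 kcal/mol either way for the barrier at ωB97M-V/def2-TZVP: of the steps counted, eight of ten or more bear that out. Left as it stands, this step's 36.8 kcal/mol at B3LYP-D3(BJ)/def2-SVP lies 4.5 kcal/mol from its barrier at ωB97M-V/def2-TZVP; the sum with the median, 40.5 kcal/mol, is 0.8 kcal/mol off, within the allowance. This step is itself among the 217 steps counted.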